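Start where the forecaster started: you may look at the structures, the bonds that change, the level and the medium, and at no computed number whatever. Here is the step as drawn: `C[C:3](=[CH2:5])[C:9](F)=[CH2:6].Fc1cccc([CH:4]=[O:2])c1>>C[C:3]1=[C:9](F)[CH2:6][O:2][C@H:4](c2cccc(F)c2)[CH2:5]1`. As drawn, from left to right, this step is a hetero-Diels-Alder reaction of a diene with a heterodienophile. Partner A is `[CH2:5]=[C:3](C)[C:9](=[CH2:6])F`, which bears C3, C5, C6 and C9, and partner B is `[O:2]=[CH:4]c1cccc(F)c1`, which bears O2 and C4.

What can you read off? C3 carries a methyl group and C9 a fluorine, and C5 and C6 are the methylene ends of the diene. C4 is the aldehyde carbon, bearing a ring with a fluorine in the meta position, and O2 is its oxygen. Two bonds form, C5-C4 and C6-O2, and a six-membered ring closes. C3-C9 rises to a double bond, while C5-C3, C9-C6 and C4-O2 drop to single bonds. What you cannot read off is any energy, or any distance at the transition state.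

So how would you reason from here? The forecaster judged the carbonyl group a poor dienophile, and it expected only mild help from the methyl group. The forecaster reasoned that the gas phase and the entropic cost of joining two molecules would weigh on the barrier. The forecaster thought that the polarised carbonyl would form its two new bonds unequally. It reasoned that the electrophilic C4 would pair with the more nucleophilic terminus C5, so C5-C4 should be well developed at the transition state. It expected oxygen attack on the terminus next to the fluorinated carbon to trail, so C6-O2 should stay long. The forecaster concluded that the transition state would be central when averaged over both forming bonds.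

Now open the calculation. How long is C5-C4 at the saddle point? The optimised structure has a C5-C4 distance of 2.03 Å at the transition state. The forecast of 2.05 Å for C5-C4 came out 0.02 Å too long, which counts as a hit. And the oxygen end? There the structure shows a C6-O2 distance of 1.98 Å. The forecast of 2.45 Å for C6-O2 came out 0.47 Å too long. For scale, the path finishes with a C5-C4 distance of 1.53 Å at the product end of the path and a C6-O2 distance of 1.41 Å.

Turn next to the electrons, and note the convention: the charges are IAO charges and the bond orders are of Wiberg's kind, in the IAO basis, at B3LYP-D3(BJ)/def2-SVP. Inside the diene framework you find a C3-C9 bond order of 1.37 at the transition state, a C5-C3 bond order of 1.35 and a C9-C6 bond order of 1.41. The carbonyl bond of partner B stands at a C4-O2 bond order of 1.39. What about charge? Partner A has given up 0.23 e of charge at the transition state, and partner B has taken up 0.23 e of charge at the transition state.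

How far have the new bonds come? The saddle point carries a C5-C4 bond order of 0.48 at the transition state and a C6-O2 bond order of 0.40. C5-C4 has covered 48% of the way to its product bond order, and C6-O2 has covered 41% of the way to its product bond order. On average the two forming bonds stand at 44% of their change in bond order, and the structure has a synchronicity of 0.91 at the transition state. The blind forecast that the transition state would be central holds: the transition state is central. The path runs in one stage.

That leaves the energy, and you need the convention for it: what follows is free energy (low modes after Grimme, 1 atm) at B3LYP-D3(BJ)/def2-TZVP on geometries from B3LYP-D3(BJ)/def2-SVP in the gas phase, with each barrier counted from the separated molecules, wherever nothing else is named. Across the whole step the calculation arrives at a reaction energy of 2.5 kcal/mol at B3LYP-D3(BJ)/def2-TZVP//B3LYP-D3(BJ)/def2-SVP in the gas phase, in free energy (low modes after Grimme, 1 atm), between the separate, relaxed molecules of the two sides. And how high is the climb? The step costs a barrier of 40.0 kcal/mol at B3LYP-D3(BJ)/def2-TZVP//B3LYP-D3(BJ)/def2-SVP in the gas phase, in free energy (low modes after Grimme, 1 atm), above the separated molecules. The blind forecast of 33.0 kcal/mol for the barrier in free energy (low modes after Grimme, 1 atm) above the separated molecules at B3LYP-D3(BJ)/def2-TZVP//B3LYP-D3(BJ)/def2-SVP in the gas phase came out 7.0 kcal/mol too low. With the geometries unchanged, a better level, ωB97M-V/def2-TZVP, gives this step a reaction energy of -5.4 kcal/mol in free energy. In free energy the step is therefore downhill, not uphill.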